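Start with the drawing in front of you: `CNC(=O)/[C:5](=[CH:1]\COC[CH:7]=[CH2:2])[CH:6]=[CH2:9]>>CNC(=O)[C:5]1=[CH:6][CH2:9][CH2:2][C@H:7]2COC[C@H:1]21`. Look at C5 and what sits on it. It carries the methylamide group, it is joined to C1 by a double bond, and it is joined to C6 by a single bond. C6 in turn is double-bonded to the terminal carbon C9. Now go to C1: besides its hydrogen it bears a methylene group, and you can walk from there through the ether oxygen and a second methylene group to C7. C7 is double-bonded to the terminal carbon C2. So all the reacting atoms sit in one chain, and the linker between C1 and C7 holds three atoms.

The step drawn here, read from left to right, is an intramolecular Diels-Alder reaction.

Compare the two sides of the arrow and you see two bonds form, C1-C7 and C9-C2. C5-C6 rises to a double bond, and C1-C5, C6-C9 and C7-C2 each drop to a single bond. On the right-hand side, a six-membered ring of carbon atoms shares a bond with a five-membered ring that holds the oxygen. The methylamide group stays where it was, on C5, and C9 and C2 end up as methylene groups.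

That leaves two matters for you to follow along the path: where the transition state lies, and how the two new bonds move relative to each other. You need two conventions for that. Unless something else is named, an energy here is an electronic energy at B3LYP-D3(BJ)/def2-SVP in the gas phase and a barrier is counted from the minimum at the reactant end of the path. Also, by bond order is meant the Wiberg bond order in the IAO basis, by charge the IAO charge.

Now put your finger on C1 and C7, and on C9 and C2. Once 26% of the stretch of the path in which the bonds change lies behind, the electronic energy at B3LYP-D3(BJ)/def2-SVP in the gas phase has come to 14.0 kcal/mol above the minimum at the reactant end of the path; C1-C7 measures 2.46 Å (bond order 0.12), C9-C2 measures 2.57 Å (0.13).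

Where does the transition state lie? The transition state comes at 48% of the stretch of the path in which the bonds change. How high does it stand? The calculation gives you a barrier that comes to 17.7 kcal/mol above the minimum at the reactant end of the path, in electronic energy at B3LYP-D3(BJ)/def2-SVP in the gas phase. Next to it the calculation places a barrier that comes to 23.0 kcal/mol above the minimum at the reactant end of the path, in electronic energy at ωB97M-V/def2-TZVP//B3LYP-D3(BJ)/def2-SVP in the gas phase. How far have the two forming bonds come at that saddle point? At the transition state the two forming bonds stand, on average, at 33% of their change in bond order; under 40% counts as early and over 60% as late, so it is early; the per cent of the stretch measures something else, the place on the way.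

Do C1-C7 and C9-C2 change together or one after the other? Along the path C9-C2 and C1-C7 change together. Take each bond on its own: C1-C7 reaches half of its change at 59% of the stretch of the path in which the bonds change, and C9-C2 reaches half of its change at 58% of that stretch. The path has a single stage.

Now look once more at C1-C7 and C9-C2. Once 76% of the stretch of the path in which the bonds change lies behind, the electronic energy at B3LYP-D3(BJ)/def2-SVP in the gas phase has come to 2.9 kcal/mol above the minimum at the reactant end of the path; C1-C7 measures 1.95 Å (bond order 0.72), C9-C2 measures 1.97 Å (0.78). At 76% of that stretch the path is not yet at its end: the energy there lies 38.4 kcal/mol above the minimum at the product end of the path. For the whole step the calculation finds a reaction energy that comes to -35.5 kcal/mol between the minima at the two ends of the path, in electronic energy at B3LYP-D3(BJ)/def2-SVP in the gas phase.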